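How far along its path does the saddle point of this step lie, and where does that place the step among others of its class?

At the reactant end of the path, before any bond has started to change, there are two separate molecules, and the reaction as drawn is `C[C:1](C)=[S+:3][O-:9].O=C/[CH:8]=[CH:6]/c1ccco1>>C[C:1]1(C)[S:3][O:9][C@@H:6](c2ccco2)[C@@H:8]1C=O`. As drawn, from left to right, this step is a 1,3-dipolar cycloaddition of a sulfine (a thiocarbonyl oxide) to an alkene.

The sulfine `C[C:1](C)=[S+:3][O-:9]` has sulfur as its middle atom. S3 carries a formal positive charge, is double-bonded to the carbon C1 and is single-bonded to the oxygen O9, which carries a formal negative charge. C1 bears two methyl groups and no hydrogen. The alkene `O=C/[CH:8]=[CH:6]/c1ccco1` has its double bond between C8 and C6, and each of these two carbons bears one hydrogen. C8 also bears an aldehyde group, whose carbonyl carbon is directly attached to it. C6 also bears a furan ring, attached through the ring carbon next to the furan oxygen. The aldehyde group and the furan ring stand trans across C8-C6 as drawn.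

The two ends of the sulfine, C1 and O9, are the atoms that bind the alkene. Two bonds form: C1-C8 joins the carbon with the two methyl groups to the carbon with the aldehyde group, and O9-C6 joins the oxygen to the carbon with the furan ring. C1-S3 drops to a single bond, and C8-C6 drops to a single bond. S3-O9 is drawn as a single bond on both sides of the arrow.

The product `C[C:1]1(C)[S:3][O:9][C@@H:6](c2ccco2)[C@@H:8]1C=O` has no formal charges. Its ring has five atoms, in the sequence C1, S3, O9, C6, C8, with sulfur and oxygen as neighbours. In this ring C1 still carries its two methyl groups, C6 carries the furan ring and one hydrogen, and C8 carries the aldehyde group and one hydrogen. C6 and C8 are both drawn as stereocentres.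

At the saddle point the reacting atoms C1, S3, O9, C6 and C8 form a ring of five atoms, and the arrangement is exo, with the aldehyde carbonyl group s-trans to the reacting C8-C6 double bond.

How far a bond has come means the share that it has made of its change in Wiberg bond order between the path's two ends; energies are electronic, at B3LYP-D3(BJ)/def2-SVP, in the gas phase, counted from the complex of the two partners. 20.8 kcal/mol is the barrier, -14.6 kcal/mol the reaction energy. At the saddle point C1-C8 measures 2.19 Å (bond order 0.40) and O9-C6 measures 2.12 Å (bond order 0.33). There the two forming bonds have come 39% of their way on the mean; in its class, 299 steps computed alike, the median is 37% and eight of ten lie between 33% and 39%: this step lies at the upper edge of that span, within a point of its end. These steps split at their median reaction energy, -30.6 kcal/mol: the more downhill half has its saddle points at a median of 36%, the other half at 38%: in this class the bonds have come less far at the saddle points of the more downhill steps; this step is of the less downhill half. Beside two other classes computed alike, from the most downhill on, each with its median reaction energy and the median of how far the bonds have come at its saddle points: a 1,3-dipolar cycloaddition of a nitrile ylide to an alkyne, 46 steps: -91.5 kcal/mol, 16%; this step's class, 299 steps: -30.6 kcal/mol, 37%; a loss of dihydrogen from a five-membered ring (a 1,4-elimination across the ring), 128 steps: +10.1 kcal/mol, 47%. In this step's class the bonds have come within 4 points of the class's median in eight of ten or more of the steps: so much to allow for on a next step of the class; less far the more downhill that next step is. The def2-SVP basis is too small for the bonds of oxidised sulfur. B3LYP-D3(BJ)/def2-SVP puts this step's barrier too low: on the same geometries ωB97M-V/def2-TZVP gives 27.9 kcal/mol. At ωB97M-V/def2-TZVP the median reaction energy for this step's class would be about -27 kcal/mol in place of -30.6 kcal/mol.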